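`C=[C:1]=[N:7]C(C)=O.[CH4:4]`

As drawn, C1 stands between a methylene end and N7, N7 carries an acetyl group, and the partner is methane, with C4 bearing four hydrogens, H4 among them: `C=[C:1]=[N:7]C(C)=O.[CH4:4]>>C=[C:1]([NH:7]C(C)=O)[CH3:4]`. This step is classed by the bonds that change in it: a carbon-carbon bond forms, a hydrogen-nitrogen bond forms, a carbon-hydrogen bond breaks and a carbon-nitrogen double bond becomes a single bond; the other members are steps that start from two molecules, taken from a public data set and computed anew, that share this pattern. Membership goes by the changing bonds and by which of them share an atom, not by what else the molecules bear; the largest member has 10 non-hydrogen atoms. Here the molecule `C=[C:1]=[N:7]C(C)=O` has two double bonds in a row, one from the methylene carbon to C1 and one from C1 to N7. C1 bears no hydrogen, and neither does N7. The acetyl carbon attached to N7 holds a methyl group and a carbonyl oxygen. The partner `[CH4:4]` brings no group of any kind to the reacting carbon, which has hydrogens as its sole neighbours. In this step C4-H4 breaks, and its two atoms end up on the two ends of the double bond between C1 and N7. C4-C1 forms at the carbon end, N7-H4 forms at the nitrogen end, and N7-C1 drops to a single bond. At the saddle point the reacting atoms C1, N7, H4 and C4 form a ring of four atoms. In the product `C=[C:1]([CH3:4])[NH:7]C(C)=O`, C1 bears the new methyl group and N7 bears the new hydrogen. In this class two molecules meet at the saddle point; level, geometries and harmonic frequencies: B3LYP-D3(BJ)/def2-SVP; ideal gases, 298.15 K, 1 atm each; barriers count from the separated molecules. The Gibbs free energy of activation is the electronic barrier plus the changes in zero-point energy and thermal enthalpy, plus the entropy term, which is minus the temperature times the change in entropy. This step's barrier goes from 72.9 kcal/mol in electronic energy to 81.8 kcal/mol in free energy: by +8.9 kcal/mol. Two molecules become one unit at the saddle point, so free motion turns into vibration: the entropy term alone comes to +10.9 kcal/mol. 75 steps counted for the class: a median correction of +9.0 kcal/mol, four in five between +7.4 kcal/mol and +11.2 kcal/mol; this step's correction lies inside that range. A margin of 2.2 kcal/mol around the electronic barrier plus 9.0 kcal/mol took in at least four in five of these steps: keep it for a further step. This step's own sum, 81.9 kcal/mol, misses the computed 81.8 kcal/mol by 0.1 kcal/mol: inside the margin.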